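Notes to self on this step, so I can redo it cold. The forecaster had the structures and the bonds that change in front of it. It had no number of the calculation: no energy, no length, no bond order.

The step as drawn: `CC(=O)[N-:3]/[N+:8](C)=[N:6]/C.C=CC[CH:1]=[CH2:9]>>C=CC[C@@H:1]1[N:6](C)[N:8](C)[N:3](C(C)=O)[CH2:9]1`.

The step drawn here, read from left to right, is a 1,3-dipolar cycloaddition of an azimine to an alkene.

Partner A is `C/[N:6]=[N+:8](\C)[N-:3]C(C)=O`, which bears N3, N6 and N8, and partner B is `C=CC[CH:1]=[CH2:9]`, which bears C1 and C9.

Reading partner A along its chain: N3 carries the acetyl group and the formal negative charge, N8 in the middle carries a methyl group and the formal positive charge, and N6 carries a methyl group and is drawn double to N8. In partner B, C9 is the methylene end of a terminal double bond and C1 bears the allyl group. The far double bond of that allyl group is drawn unchanged on the product side. Two bonds form, N6-C1 and N3-C9. N6-N8 drops to a single bond, and C1-C9 drops to a single bond. The product is a five-membered ring of three nitrogens in a row and two carbons, with methyl on N6 and on N8, acetyl on N3 and allyl on C1.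

The forecaster reasoned that N3 would remain the nucleophilic end even with the acetyl group drawing off part of its charge. It expected N3 to attack C9, where approach should be easiest. It expected N6-C1 to be the weaker interaction, with N6 the less nucleophilic end and C1 carrying the allyl group. The forecaster concluded that N3-C9 should be noticeably shorter than N6-C1 at the transition state. It concluded too that both bonds should still be well short of their final lengths and that the transition state should be central. For the climb, the forecaster argued that an unactivated alkene should interact with the dipole only moderately and that an azimine should pay a low distortion cost. Uniting two molecules was thought to add a large entropic penalty, which should push the free-energy barrier above the electronic one.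

Now the calculation, geometry before energy. The path runs in one stage, and the saddle point in hand is the exo one. The charges are IAO charges and the bond orders are of Wiberg's kind, in the IAO basis, at B3LYP-D3(BJ)/def2-SVP.

The optimised structure has N6-C1 at 2.09 Å at the transition state; the forecast of 2.40 Å for N6-C1 was 0.31 Å too long. On the other forming bond it has N3-C9 at 2.18 Å. The forecast of 2.15 Å for N3-C9 was 0.03 Å too short, which counts as a hit. Seen side by side, N3-C9 at the transition state, 2.18 Å, is longer than N6-C1, 2.09 Å. The forecast that N3-C9 would be noticeably shorter than N6-C1 does not hold. The finished ring has N6-C1 at 1.47 Å at the product end of the path and N3-C9 at 1.47 Å.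

Now the electrons at the saddle point. The bond order of N6-C1 at the transition state, 0.39, and that of N3-C9, 0.34, are about the same. Inside the partners, the same structure has a bond order of 1.31 for N6-N8 at the transition state and a bond order of 1.50 for C1-C9. How far have the forming bonds come? N6-C1 has covered 40% of the way to its product bond order, and N3-C9 has covered 35% of the way to its product bond order. On average the two forming bonds stand at 38% of their change in bond order; the blind forecast that the transition state would be central does not hold: the saddle point is early.

Charge across the gap is the next thing to note: partner A has taken up 0.04 e of charge at the transition state, and partner B has given up 0.04 e of charge at the transition state.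

Then the energies. The level is ωB97M-V/def2-TZVP//B3LYP-D3(BJ)/def2-SVP in the gas phase and the energies are given in free energy (low modes after Grimme, 1 atm), unless something else is named; a barrier is counted from the separated molecules.

Splitting the climb into its parts comes next. The 11.8 kcal/mol of electronic energy to distort partner A, the 8.5 kcal/mol of electronic energy to distort partner B and the electronic interaction energy of -18.0 kcal/mol between them add up to the barrier of 2.3 kcal/mol in electronic energy above the separated molecules at B3LYP-D3(BJ)/def2-SVP in the gas phase.

For the whole step the calculation has a -27.0 kcal/mol reaction energy in free energy (low modes after Grimme, 1 atm) between the separate, relaxed molecules of the two sides at ωB97M-V/def2-TZVP//B3LYP-D3(BJ)/def2-SVP in the gas phase.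

Finally, the saddle point stands at a barrier in free energy (low modes after Grimme, 1 atm) above the separated molecules at ωB97M-V/def2-TZVP//B3LYP-D3(BJ)/def2-SVP in the gas phase that comes to 25.1 kcal/mol. The blind forecast of 27.0 kcal/mol for the barrier in free energy (low modes after Grimme, 1 atm) above the separated molecules at ωB97M-V/def2-TZVP//B3LYP-D3(BJ)/def2-SVP in the gas phase was 1.9 kcal/mol too high, which counts as a hit.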